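In `O=c1o[cH:5][cH:4][c:9](C(F)(F)F)[cH:2]1.[CH:8]#[CH:1]>>O=C1O[C@@H:5]2[CH:4]=[C:9](C(F)(F)F)[C@H:2]1[CH:8]=[CH:1]2`, the reacting carbon C2 stands between the carbonyl carbon and C9, and C9 bears the trifluoromethyl group; the reacting carbon C5 is bonded to the ring oxygen and to C4. The step drawn here, read from left to right, is a Diels-Alder reaction of a 2-pyrone with an alkyne.

The molecule `O=c1[cH:2][c:9](C(F)(F)F)[cH:4][cH:5]o1` is a six-membered ring of five carbons and one oxygen, with the carbonyl oxygen outside the ring. Its partner `[CH:8]#[CH:1]` consists of the two carbons C8 and C1, joined by a triple bond, with one hydrogen on each. The product `O=C1O[C@H:5]2[CH:1]=[CH:8][C@@H:2]1[C:9](C(F)(F)F)=[CH:4]2` is a bridged bicycle. Its bridgeheads are C2 and C5, and three bridges of two atoms each link them: the carbonyl carbon with the ring oxygen, C9 with C4, and C8 with C1. C2 and C5 each carry one hydrogen and are drawn as stereocentres. Two bonds form, C2-C8 and C5-C1, and no drawn bond breaks. On the product side, C2-C9 and C4-C5 are single bonds, and C9-C4 is a double bond, with the trifluoromethyl group on C9. C8-C1, triple in the alkyne, is a double bond in the product.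

One set of geometries, optimised at B3LYP-D3(BJ)/def2-SVP, serves both levels; the comparison is of electronic energies in the gas phase; each reaction energy is taken between the separate, relaxed molecules of the two sides. From M06-2X/def2-TZVP to ωB97M-V/def2-TZVP this step's reaction energy goes from -37.6 kcal/mol to -41.7 kcal/mol: a shift of -4.1 kcal/mol. Over 389 counted steps of this class, the shift has its median at -4.9 kcal/mol; -5.9 kcal/mol to -4.3 kcal/mol holds eight of ten; among those counted, this step lies over that span. For a further step in this class, its reaction energy at M06-2X/def2-TZVP less 4.9 kcal/mol stands for the one at ωB97M-V/def2-TZVP, usually to within 1.0 kcal/mol, that span's farthest reach from its median; the margin is on the shift between the two levels alone, not on how accurate either level is. Applied to this step, the rule turns -37.6 kcal/mol into -42.5 kcal/mol (less 4.9 kcal/mol); at ωB97M-V/def2-TZVP the calculation gives -41.7 kcal/mol; the difference, 0.8 kcal/mol, is inside the margin; since the margin is the span's longer side, a step beyond the end nearer the median can still lie inside it.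

How often such an estimate holds was counted on some computed cases of the class; for further cases it may hold less often.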